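`COC(=O)[C:8]#[N+:1][N-:4]C.[CH2:6]=[O:2]`

The bonds to be made are C8-O2 and N4-C6, and the bonds to be cut down in order are C8-N1 and O2-C6, in the reaction `COC(=O)[C:8]#[N+:1][N-:4]C.[CH2:6]=[O:2]>>COC(=O)[C:8]1=[N:1][N:4](C)[CH2:6][O:2]1`. The step drawn here, read from left to right, is a 1,3-dipolar cycloaddition of a nitrile imine to a carbonyl group. The partner on the left, `COC(=O)[C:8]#[N+:1][N-:4]C`, is an open chain in which C8 is joined to N1 by a triple bond and N1 is joined to N4 by a single bond. It carries formal charges, plus on N1 and minus on N4. C8 bears a methyl ester group, attached through the carbonyl carbon of the ester, and N4 bears a methyl group. N1 has no substituent at all, only its two neighbours C8 and N4. The partner on the right, `[CH2:6]=[O:2]`, is formaldehyde: C6 carries two hydrogens and a double bond to O2, and nothing else. C8-O2 forms at one end of the chain and N4-C6 at the other, so one new bond joins carbon to oxygen and the other joins carbon to nitrogen. O2-C6 drops to a single bond. C8-N1, drawn as a triple bond in the chain, is a double bond in the product, `COC(=O)[C:8]1=[N:1][N:4](C)[CH2:6][O:2]1`. That product is an uncharged five-membered ring of C8, N1, N4, C6 and O2, in which C8 bears the ester group and O2, N4 bears the methyl group and C6, and C6 is a methylene between N4 and O2. Gas phase, electronic energies, barriers from the separated molecules; the geometries come from B3LYP-D3(BJ)/def2-SVP. The barrier of this step: 2.1 kcal/mol at B3LYP-D3(BJ)/def2-SVP; 5.8 kcal/mol at ωB97M-V/def2-TZVP; the move, +3.7 kcal/mol. Its class, 35 steps computed alike, has a median of +2.4 kcal/mol for that change, with eight of ten from +1.5 kcal/mol to +4.5 kcal/mol: this step lies inside that span. For a next step of this class computed alike: add the class's median to the barrier at B3LYP-D3(BJ)/def2-SVP and allow for 2.1 kcal/mol: in eight of ten or more of these steps the sum lay that near the barrier at ωB97M-V/def2-TZVP. On this step itself 2.1 kcal/mol with the median added gives 4.5 kcal/mol, 1.3 kcal/mol from the 5.8 kcal/mol at ωB97M-V/def2-TZVP: within that allowance; taken as it is, the barrier at B3LYP-D3(BJ)/def2-SVP misses that at ωB97M-V/def2-TZVP by 3.7 kcal/mol; this step is one of the 35 steps counted.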